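Let us put the two cyclobutenes on the board, `N#Cc1cccc([C:8]2=[CH:5][CH2:6][CH2:2]2)c1` and `CCC[C:8]1=[CH:5][CH2:6][CH2:2]1`. Each is a four-membered ring with one group on it. That group sits on C8, one of the two alkene carbons, and C8 is a reacting atom: it is bonded to C5 and C2, and both of those bonds change. Reading across to the dienes, C6-C2 breaks, C6-C5 rises to a double bond, C8-C2 rises to a double bond and C5-C8 drops to a single bond. The group itself stays on C8, next to C2, one end of the bond that breaks. In one member it is 3-cyanophenyl, in the other propyl.

The forecaster reasoned that an aryl ring on C8 would stabilise the transition state by extending the conjugation. It thought a propyl group would offer no such extension. The forecaster expected the cyano group to trim that advantage slightly without reversing it. The forecaster concluded that the 3-cyanophenyl member would have the lower barrier. It judged that the gap would stay limited, since the group was set off from the breaking bond.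

We need energies now, and they come with a convention: the level is ωB97M-V/def2-TZVP//B3LYP-D3(BJ)/def2-SVP in the gas phase and the energies are given in electronic energy, unless something else is named; a barrier is counted from the reactant at its lowest located minimum. On the order of the two barriers, the blind forecast that the 3-cyanophenyl member would have the lower barrier holds: the barrier in electronic energy above the reactant at its lowest located minimum at ωB97M-V/def2-TZVP//B3LYP-D3(BJ)/def2-SVP in the gas phase for the propyl member, 38.3 kcal/mol, is higher than that for the 3-cyanophenyl member, 37.1 kcal/mol. The blind forecast of 2.5 kcal/mol for the gap by which the 3-cyanophenyl member would lie below the other, both barriers taken in electronic energy above the reactant at its lowest located minimum at ωB97M-V/def2-TZVP//B3LYP-D3(BJ)/def2-SVP in the gas phase, came out 1.3 kcal/mol too large, which counts as a hit. Going from one member to the other, the barrier in electronic energy above the reactant at its lowest located minimum at ωB97M-V/def2-TZVP//B3LYP-D3(BJ)/def2-SVP in the gas phase of the propyl member lies 1.2 kcal/mol above that of the 3-cyanophenyl member.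

Next we set the two transition states side by side, and we need our terms for that: the charges are IAO charges and the bond orders are of Wiberg's kind, in the IAO basis, at B3LYP-D3(BJ)/def2-SVP. We ask about the two ends of C6-C2. The two members are about the same in the charge on C6 and the charge on C2, all at the transition state. As for the place of the saddle point along the path, the transition state is central in both members.

The step ends at the dienes, `C=CC(=C)c1cccc(C#N)c1` and `C=CC(=C)CCC`. At that end of the path, the reaction energy in electronic energy between the separate, relaxed molecules of the two sides at ωB97M-V/def2-TZVP//B3LYP-D3(BJ)/def2-SVP in the gas phase for the 3-cyanophenyl member, -4.8 kcal/mol, is higher than that for the propyl member, -6.9 kcal/mol. On the board we also write another pair of barriers: the barrier in electronic energy above the reactant at its lowest located minimum at B3LYP-D3(BJ)/def2-SVP in the gas phase for the 3-cyanophenyl member, 35.4 kcal/mol, is lower than that for the propyl member, 36.7 kcal/mol.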